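Bonds to make in `C/[N+:5]([CH2-:2])=[CH:9]/C#N.CS[C:6]#[C:8]C>>CS[C:6]1=[C:8](C)[C@@H:9](C#N)[N:5](C)[CH2:2]1`: C9-C8 and C2-C6. Bonds to break outright: none. C8-C6 drops from a triple to a double bond, and N5-C9 from a double to a single bond. As drawn, from left to right, this step is a 1,3-dipolar cycloaddition of an azomethine ylide to an alkyne.

Ylide partner first. N5 carries a methyl group and the formal positive charge. It has a single bond to C2, a methylene end with the formal negative charge, and a double bond to C9, a carbon with one hydrogen and a cyano group. So the three-atom unit runs C2, N5, C9, and its two end atoms are the ones that take the new bonds.

Alkyne partner next. The triple bond is internal, with hydrogen on neither end. C6 carries a methylthio group, attached through sulfur, and C8 carries a methyl group. The two ends of the alkyne differ, so the drawn pairing is worth noting: the methylene end C2 meets the sulfur-bearing C6, and C9, with its cyano group, meets the methyl-bearing C8.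

The product is a five-membered ring of C2, N5, C9, C8 and C6, closed by the two new bonds. Both formal charges are gone: N5 is a neutral ring nitrogen with its methyl group, and C2 is a ring methylene joined to C6. C9 is now a stereocentre bearing its hydrogen and cyano group, and the ring double bond between C6 and C8 bears the methylthio and methyl groups.

Counted from the complex of the two partners: electronic energies, gas phase, geometries from B3LYP-D3(BJ)/def2-SVP throughout. Counted from the separated molecules this step's barrier at B3LYP-D3(BJ)/def2-SVP is negative, -0.6 kcal/mol: the two first bind to a complex 9.3 kcal/mol below them, and the saddle point still lies below where they started; so the barriers here count from that complex. The depth of the complex is no sharp number here: in a double-zeta basis close partners borrow each other's basis functions, and that lowers both the complex and the transition state by a few kcal/mol against the separated molecules. This step's barrier reads 8.7 kcal/mol at B3LYP-D3(BJ)/def2-SVP and 8.7 kcal/mol at ωB97M-V/def2-TZVP, a move by 0.0 kcal/mol. Eight of ten of the 137 steps of its class computed alike show a move between 0.0 kcal/mol and +1.7 kcal/mol, with a median of +1.1 kcal/mol: this step lies at the lower edge of that span. The barrier at B3LYP-D3(BJ)/def2-SVP with the class's median added came within 1.1 kcal/mol of the barrier at ωB97M-V/def2-TZVP in eight of ten or more of these steps: allow for as much on a next step of the class. For this step too the sum came within the allowance: 9.8 kcal/mol, 1.1 kcal/mol from its barrier at ωB97M-V/def2-TZVP; with nothing added the two barriers lie 0.0 kcal/mol apart; this step is one of the 137 steps counted.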